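At the reactant end of the path, before any bond has started to change, the molecule is an open chain, `COC(=O)[C:9](/[CH:2]=[CH:4]/C(=O)N(C)C)=[N+:5]=[N-:6]`. Five labelled atoms run in a row through it, N6, N5, C9, C2 and C4, and the reaction with those labels is `COC(=O)[C:9](/[CH:2]=[CH:4]/C(=O)N(C)C)=[N+:5]=[N-:6]>>COC(=O)[C:9]1=[CH:2][C@H:4](C(=O)N(C)C)[N:6]=[N:5]1`. The step drawn here, read from left to right, is a 1,5-electrocyclisation of a vinyldiazo compound to a 3H-pyrazole.

What sits along that row? C9 is bonded to three neighbours: N5 of the diazo group, C2 of the alkene, and the carbonyl carbon of a methyl ester group. N5 stands between C9 and the terminal N6. As drawn, N5 carries a positive formal charge and N6 a negative one. C2 and C4 are the two alkene carbons, and each bears one hydrogen. C4 also bears a dimethylamide group, joined through its carbonyl carbon. The two carbonyl groups therefore sit on C9 and C4, with C2 between those carbons.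

Which bond is new? C4-N6 forms. C4 and N6 are the two ends of the labelled row, so a ring closes.

What does the product look like? It is `COC(=O)[C:9]1=[CH:2][C@H:4](C(=O)N(C)C)[N:6]=[N:5]1`, and it holds a five-membered ring. Going round it, the atoms are C9, C2, C4, N6 and N5, and N5 is bonded back to C9. The drawing of the product carries no formal charges. Nothing leaves the molecule, and reactant and product are isomers.

What happens to the bonds inside the row? C2-C9, drawn single in the reactant, rises to a double bond. C4-C2, drawn double in the reactant, drops to a single bond, and so does C9-N5. The link between N5 and N6 is drawn double on both sides of the arrow.

Where do the groups end up? The methyl ester group stays on C9, which now stands in the ring between N5 and C2. The hydrogen stays on C2. C4 now has four different neighbours: its hydrogen, the dimethylamide group, C2 and N6. The product is drawn with a defined configuration at that stereocentre.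

How far along its path, then, does this step stand at its saddle point, and where does that place it among its like?

Counted from the minimum at the reactant end of the path, the energies are electronic, at B3LYP-D3(BJ)/def2-SVP in the gas phase; how far a bond has come is measured by the share made of its change in Wiberg bond order from end to end of the path. 26.9 kcal/mol up to the saddle point, +5.0 kcal/mol from end to end of the path. At the saddle point C4-N6 measures 2.16 Å (bond order 0.44). At the saddle point the forming bond has come 41% of its way; its class, 58 steps computed alike, has a median of 41%, with eight of ten from 38% to 43%: this step lies inside that span. Halved at the median of their reaction energies, -2.4 kcal/mol, these steps show a median of 40% at the saddle points of the half with the lower reaction energies and of 42% in the other half: in this class the bonds have come less far at the saddle points of the steps with the lower reaction energies; this step is of the half with the higher reaction energies. Over 87 classes computed alike the classes' saddle points lie at a median of 27% in the most downhill third of the classes, by their median reaction energies (-107.9 kcal/mol to -31.5 kcal/mol), of 39% in the middle third and of 51% in the third at the uphill end (-9.5 kcal/mol to +39.7 kcal/mol); this step's class, at -2.4 kcal/mol, stands in the last third; for related steps textbooks know this direction, the more downhill the earlier the saddle point, as the Hammond postulate. This step's reaction energy is better taken from ωB97M-V/def2-TZVP, which on the same geometries gives -2.9 kcal/mol. Whether the step is uphill or downhill therefore depends on the level. At ωB97M-V/def2-TZVP the median reaction energy for this step's class would be about -9 kcal/mol in place of -2.4 kcal/mol.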